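I start where the forecaster started. The forecaster thought at once of a sigmatropic shift around a ring of six atoms. I check that against the drawing myself. The reactant is `Fc1ccc([C@@H:7]([C:8]#[CH:5])[O:2][CH:3]=[CH2:4])cc1`. C7 carries the fluorophenyl ring, the alkyne and the ether oxygen O2. O2 is bonded to C3, and C3 is doubly bonded to C4. On the other side C7 is bonded to C8, and C8 is triply bonded to C5. The product is `Fc1ccc([CH:7]=[C:8]=[CH:5][CH2:4][CH:3]=[O:2])cc1`. C4-C5 is the new bond. O2-C7 is lost. The vinyl ether ends as an aldehyde and the alkyne ends as an allene.

Next I follow the reasoning on the energy. The forecaster reasoned that the aryl group on C7 should steady the partial positive character that would develop there as the ether bond stretches. The forecaster judged the fluorine to be a spectator that would neither help nor hurt. It reasoned that the oxygen should make the climb easier than in an all-carbon analogue. It thought the alkyne would make the climb harder than in an allyl vinyl ether, since the developing allene was thought to be less stable and the alkyne carbon was thought to be a poorer partner for bond formation. From these two pulls the forecaster inferred its barrier.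

Then the geometry. The forecaster pictured a saddle point in which the forming bond would still be long. It expected the breaking bond to be stretched, since it thought the benzylic ether bond would be weak and would cleave readily. The forecaster concluded that both bonds would still stand away from their product values and that the reorganisation would be balanced around the midpoint, so it guessed a central transition state.

Now I go to the computed structure, geometry before energy. The saddle point has the reacting atoms in a ring of six, with a single imaginary frequency of 396i cm-1. I take the new carbon-carbon bond. The optimised saddle point has C4-C5 measuring 2.44 Å at the transition state. On this distance, the forecast of 2.20 Å for C4-C5 is 0.24 Å shorter than the calculated value. For scale I note C4-C5 measuring 1.51 Å at the product end of the path.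

I move to the ether bond. It starts with O2-C7 measuring 1.43 Å at the reactant end of the path. The stretch brings O2-C7 measuring 1.90 Å at the transition state. The forecast of 1.90 Å for O2-C7 is exactly the calculated value and counts as a hit.

Distances alone do not tell me how far each bond has come. I need bond orders, and one convention for them: the charges are IAO charges and the bond orders are of Wiberg's kind, in the IAO basis, at B3LYP-D3(BJ)/def2-SVP. At the saddle point I find a bond order of 0.23 for C4-C5 at the transition state and a bond order of 0.43 for O2-C7. As progress, C4-C5 stands at 23% of its change in bond order. For its partner, O2-C7 stands at 53% of its change in bond order. Over the pair, the two forming and breaking bonds have made 38% of their change in bond order on average. Where does that place the saddle point on the path? The blind forecast that the transition state would be central does not hold: the transition state is early.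

The energy is what remains. I fix the convention once: the level is ωB97M-V/def2-TZVP//B3LYP-D3(BJ)/def2-SVP in the gas phase and the energies are given in electronic energy, unless something else is named; a barrier is counted from the minimum at the reactant end of the path. I look at the far end of the path, which gives a reaction energy in electronic energy between the minima at the two ends of the path at ωB97M-V/def2-TZVP//B3LYP-D3(BJ)/def2-SVP in the gas phase that comes to -25.2 kcal/mol. I check a second functional on the same geometries and get a barrier in electronic energy above the minimum at the reactant end of the path at PBE0-D3(BJ)/def2-SVP//B3LYP-D3(BJ)/def2-SVP in the gas phase that comes to 25.9 kcal/mol. The height I commit to is a barrier in electronic energy above the minimum at the reactant end of the path at ωB97M-V/def2-TZVP//B3LYP-D3(BJ)/def2-SVP in the gas phase that comes to 29.5 kcal/mol. As for the height of the climb, the blind forecast of 29.0 kcal/mol for the barrier in electronic energy above the minimum at the reactant end of the path at ωB97M-V/def2-TZVP//B3LYP-D3(BJ)/def2-SVP in the gas phase lies 0.5 kcal/mol under the calculated value and counts as a hit.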